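Notes to self: one saddle point, several levels. In `CC1(C)CC(=O)[N-:5][N+:2]1=[CH2:6]` the ring has five atoms. N2 carries the formal plus charge and the exocyclic methylene C6, and its other ring neighbour is the carbon with the two methyl groups. N5 carries the formal minus charge and is bonded to the ring carbonyl carbon. In `N#CC[N:7]=[CH2:4]` the methylene C4 is double-bonded to N7, and N7 bears the cyanomethyl group.

The step as drawn: `CC1(C)CC(=O)[N-:5][N+:2]1=[CH2:6].N#CC[N:7]=[CH2:4]>>CC1(C)CC(=O)[N:5]2[N:2]1[CH2:6][CH2:4][N:7]2CC#N`. Two bonds form, C6-C4 and N5-N7. C6-N2 drops to a single bond, and C4-N7 drops to a single bond. The product has a second five-membered ring, made of N2, C6, C4, N7 and N5.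

As drawn, from left to right, this step is a 1,3-dipolar cycloaddition of an azomethine imine to an imine. This way round is one of two ways in which these two partners could add; calculation alone does not settle which way such partners take in an experiment.

The exo saddle point and the minima on both sides were optimised at B3LYP-D3(BJ)/def2-SVP; every other level below is a single point on those geometries. How high is the barrier at the level of the geometry itself, and how far does the value differ at the others? And the reaction energy?

To fix the terms: the level is B3LYP-D3(BJ)/def2-SVP in the gas phase, the energies are given in electronic energy and a barrier is counted from the separated molecules, unless something else is named. The calculation finds a barrier of 5.0 kcal/mol above the separated molecules, in electronic energy at B3LYP-D3(BJ)/def2-SVP in the gas phase. For the two sides of the step it has a reaction energy of -18.3 kcal/mol between the separate, relaxed molecules of the two sides, in electronic energy at B3LYP-D3(BJ)/def2-SVP in the gas phase.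

Now keep the functional and swap the basis set: what comes out? Next comes a barrier of 4.8 kcal/mol above the separated molecules, in electronic energy at B3LYP-D3(BJ)/6-31G(d)//B3LYP-D3(BJ)/def2-SVP in the gas phase. The two sides, on the same geometries, come out with a reaction energy of -16.6 kcal/mol between the separate, relaxed molecules of the two sides, in electronic energy at B3LYP-D3(BJ)/6-31G(d)//B3LYP-D3(BJ)/def2-SVP in the gas phase. In electronic energy in the gas phase, the change from B3LYP-D3(BJ)/def2-SVP to B3LYP-D3(BJ)/6-31G(d)//B3LYP-D3(BJ)/def2-SVP moves the barrier, counted from the separated molecules, by 0.2 kcal/mol: the two values count as about the same.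

Same basis set and same functional, with the dispersion correction left off: how high is the barrier? On those geometries the result is a barrier of 13.7 kcal/mol above the separated molecules, in electronic energy at B3LYP/6-31G(d)//B3LYP-D3(BJ)/def2-SVP in the gas phase. Its two sides come out with a reaction energy of -8.9 kcal/mol between the separate, relaxed molecules of the two sides, in electronic energy at B3LYP/6-31G(d)//B3LYP-D3(BJ)/def2-SVP in the gas phase. In electronic energy in the gas phase, the change from B3LYP-D3(BJ)/def2-SVP to B3LYP/6-31G(d)//B3LYP-D3(BJ)/def2-SVP raises the barrier, counted from the separated molecules, by 8.7 kcal/mol.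

Back to the basis set of the geometry, now with a different functional. What value belongs here? This time the calculation has a barrier of 2.9 kcal/mol above the separated molecules, in electronic energy at PBE0-D3(BJ)/def2-SVP//B3LYP-D3(BJ)/def2-SVP in the gas phase. Beside it stands a reaction energy of -27.5 kcal/mol between the separate, relaxed molecules of the two sides, in electronic energy at PBE0-D3(BJ)/def2-SVP//B3LYP-D3(BJ)/def2-SVP in the gas phase. In electronic energy in the gas phase, the change from B3LYP-D3(BJ)/def2-SVP to PBE0-D3(BJ)/def2-SVP//B3LYP-D3(BJ)/def2-SVP lowers the barrier, counted from the separated molecules, by 2.1 kcal/mol.

Last case: functional and basis set both change at once. Here the same geometries yield a barrier of 12.6 kcal/mol above the separated molecules, in electronic energy at M06-2X/def2-TZVP//B3LYP-D3(BJ)/def2-SVP in the gas phase. For the two sides they yield a reaction energy of -17.5 kcal/mol between the separate, relaxed molecules of the two sides, in electronic energy at M06-2X/def2-TZVP//B3LYP-D3(BJ)/def2-SVP in the gas phase. In electronic energy in the gas phase, the change from B3LYP-D3(BJ)/def2-SVP to M06-2X/def2-TZVP//B3LYP-D3(BJ)/def2-SVP raises the barrier, counted from the separated molecules, by 7.6 kcal/mol.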